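Drawn side by side, the two reactions `[H]/N=C(/C)[C:1](=O)[C:8]#[N:4]>>[H]/N=C(/C)[C:1](=O)[N+:4]#[C-:8]` and `CC(C)(C)[C:1](=O)[C:8]#[N:4]>>CC(C)(C)[C:1](=O)[N+:4]#[C-:8]` share everything at the reacting atoms. In each, a carbonyl carbon, C1, carries a cyano group through C8, and the product carries the same two atoms turned round, attached through N4. C1-C8 breaks and C1-N4 forms, and the reacting atoms C1, C8 and N4 make up a ring of three atoms at the transition state. The one change in the pair is the group on C1, an atom that itself exchanges one bond for another. In `[H]/N=C(/C)[C:1](=O)[C:8]#[N:4]` that group is 1-iminoethyl, joined to C1 through the carbon of a carbon-nitrogen double bond. In `CC(C)(C)C(=O)C#N` it is tert-butyl, joined through a saturated carbon that bears three methyl groups.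

From the structures alone, the forecaster pictured a transition state in which the cyanide fragment would carry negative charge and C1 would be short of electrons. The forecaster reasoned that the saturated alkyl group would feed electron density toward such a carbon and would thereby support the transition state. The forecaster thought that the size of that group would not stand in the way of the migration. The unsaturated group, the forecaster argued, would conjugate with the carbonyl and would stabilise the reactant. The forecaster judged that it would offer little help once C1 had to bear positive character. The forecaster also assumed that the lone pair on the imine nitrogen could not donate into the carbonyl system. Both effects were expected to act in one direction, and the tert-butyl member was expected to have the lower barrier by a moderate margin.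

A convention for the energies is needed at this point: what follows is electronic energy at ωB97M-V/def2-TZVP on geometries from B3LYP-D3(BJ)/def2-SVP in the gas phase wherever nothing else is named, with each barrier counted from the minimum at the reactant end of the path. On the question of which member: the blind forecast that the tert-butyl member would have the lower barrier holds: the barrier in electronic energy above the minimum at the reactant end of the path at ωB97M-V/def2-TZVP//B3LYP-D3(BJ)/def2-SVP in the gas phase for the 1-iminoethyl member, 41.5 kcal/mol, is higher than that for the tert-butyl member, 39.8 kcal/mol. In the calculation, the barrier in electronic energy above the minimum at the reactant end of the path at ωB97M-V/def2-TZVP//B3LYP-D3(BJ)/def2-SVP in the gas phase of the 1-iminoethyl member lies 1.7 kcal/mol above that of the tert-butyl member. The blind forecast of 2.5 kcal/mol for the gap by which the tert-butyl member would lie below the other, both barriers taken in electronic energy above the minimum at the reactant end of the path at ωB97M-V/def2-TZVP//B3LYP-D3(BJ)/def2-SVP in the gas phase, came out 0.8 kcal/mol too large, which counts as a hit.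

The next matter is the transition state of each member, and for that bond orders are Wiberg bond orders in the IAO basis, at B3LYP-D3(BJ)/def2-SVP. As to its place along the path, the transition state is central in both members. For C1-N4 and C1-C8, the two bonds at the substituted carbon, the two members are about the same in the mean share of their change in bond order that the two forming and breaking bonds have made, the share of its change in bond order that C1-N4 has made, the share of its change in bond order that C1-C8 has made and the synchronicity, all at the transition state. Where the step ends is the remaining item, and the reaction energy in electronic energy between the minima at the two ends of the path at ωB97M-V/def2-TZVP//B3LYP-D3(BJ)/def2-SVP in the gas phase for the tert-butyl member, 11.1 kcal/mol, and that for the 1-iminoethyl member, 11.1 kcal/mol, are about the same.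

The geometry's own level can be consulted as well. There the 1-iminoethyl member has a 46.6 kcal/mol barrier in electronic energy above the minimum at the reactant end of the path at B3LYP-D3(BJ)/def2-SVP in the gas phase for the 1-iminoethyl member. The optimised structures of the other reaction give a 44.9 kcal/mol barrier in electronic energy above the minimum at the reactant end of the path at B3LYP-D3(BJ)/def2-SVP in the gas phase for the tert-butyl member.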